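What does it cost this molecule to react as drawn here, and how far apart are the atoms at the top of the climb: `C(N1C[C@H]2CC(c3ccccc3)=C[C@H]2C1)(=O)/C=C/c1cnc2c(c1)C[N:1](CC(=O)N2)CCC[CH2:2][Br:9]>>C(=C\C(N1C[C@@H]2[C@H](C1)C=C(c1ccccc1)C2)=O)/c1cnc2c(C[N+:1]3(CC(=O)N2)[CH2:2]CCC3)c1.[Br-:9]`?

On seeing these structures, the forecaster reasoned that two neutral ends would give a separated ion pair in the gas phase, and that this charge separation should dominate the energetics. What happens here is a displacement of bromide by an amine of the same chain, which closes a ring. Let us read the drawing with care. The bond N1-C2 forms and closes a ring, and the bond C2-Br9 breaks. In the product N1 bears a positive charge and Br9 is a bromide ion.

Now back to the reasoning, one point at a time. The forecaster expected the transition state to build substantial charge with only electrostatic attraction and the polarizability of the large molecule to support it. The forecaster argued that the tether would prevent a straight approach and raise the barrier slightly. The forecaster judged that N1 would be a fairly poor nucleophile for a tertiary amine, with a methylene beside the lactam carbonyl and a benzylic-type carbon on the pyridine ring as neighbours. Bromide was expected to be a good leaving group, with some help from the positive nitrogen and nearby polar hydrogens. From these points the forecaster guessed a figure for the barrier. The forecaster reasoned that the transition state should be late with respect to the loss of bromide in the gas phase, because the ions would need close contact. The forecaster expected C2-Br9 to be clearly stretched for that reason. The forecaster also expected N1-C2 to be fairly short, since the tether and that late character should draw the nitrogen in.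

Now we can turn to the calculation. Geometries and energies rest on OrbMol v2 (a neural network potential). In what comes next, numbers mean gas-phase electronic energy, measured from the reactant-side minimum. For this ring closure the calculation shows a 28.3 kcal/mol barrier. The blind guess of 25.0 kcal/mol for the barrier was 3.3 kcal/mol too low. The same step has a reaction energy that comes to 0.9 kcal/mol between the path's two minima, the products staying together as an ion pair. One initial conformer lies behind the barrier.

Next come the bonds themselves, where Wiberg bond orders were computed with GFN2-xTB. Take the bond that breaks. The reactant has C2-Br9 measuring 1.95 Å at the reactant end of the path, and the saddle point has C2-Br9 of length 2.54 Å at the saddle point. The guess of 2.60 Å for C2-Br9 came out 0.06 Å too long. The optimised saddle point carries a bond order of 0.52 for C2-Br9 and a bond order of 0.35 for N1-C2. Now take the forming bond. The product shows an N1-C2 separation of 1.51 Å at the product end of the path, and the saddle point shows N1-C2 measuring 2.00 Å at the saddle. The guess of 2.05 Å for N1-C2 came out 0.05 Å too long. The potential was fitted to ωB97M-V in def2-TZVPD. The uphill reaction energy belongs to the gas phase. A polar solvent stabilises the ammonium and bromide ions, and there such a ring closure runs downhill.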